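`FC(F)(F)O[C@H:8]([CH:1]=[CH2:7])[O:4][C:3]#[N:9]`

Notes to self on this one. Groups: C8 carries one hydrogen, a trifluoromethoxy group through its oxygen, the oxygen O4, and a vinyl group, so two oxygens sit on that one carbon. O4 leads on to C3, and C3 has a triple bond to N9, so O4 bears the cyano group. The vinyl group is C1 and C7, with C1 on C8 and C7 as the methylene end. C8 is drawn as a stereocentre.

The reaction as drawn: `FC(F)(F)O[C@H:8]([CH:1]=[CH2:7])[O:4][C:3]#[N:9]>>FC(F)(F)O/[CH:8]=[CH:1]\[CH2:7][N:9]=[C:3]=[O:4]`

Read both sides atom by atom. On the left N9 is bonded to C3 alone; on the right it is bonded to C7 as well, so N9-C7 forms. On the left O4 stands between C8 and C3; on the right it is a terminal oxygen on C3, so O4-C8 breaks. That is one bond formed and one broken. The other four changes are changes of order in the same chain of atoms. C3-O4 rises to a double bond and N9-C3 drops to a double bond, which turns the cyano group into an isocyanate group, with C3 between N9 and O4. C8-C1 rises to a double bond and C1-C7 drops to a single bond, so the alkene now lies between C8 and C1, and C7 is a methylene group between C1 and N9. The stereocentre at C8 is gone, and the new double bond is drawn cis, with the trifluoromethoxy group and C7 on the same side. The trifluoromethoxy group keeps its place on C8 on both sides of the arrow. No atom leaves and none joins, so the product is an isomer of the reactant. Walk the path C8, O4, C3, N9, C7, C1 and back to C8: at the saddle point these reacting atoms form a ring of six atoms.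

Energies are electronic, at B3LYP-D3(BJ)/def2-SVP; the barrier is counted from the minimum at the reactant end of the path; each number in a solvent rests on single points at the gas-phase geometries and is set against the gas phase; 0.5 kcal/mol or less counts as about the same.

The calculation finds for this step a barrier of 14.5 kcal/mol in the gas phase.

In acetonitrile the conductor-like model lowers the barrier by 2.0 kcal/mol and SMD lowers it by 2.7 kcal/mol.

In toluene the conductor-like model lowers the barrier by 1.0 kcal/mol and SMD lowers it by 1.6 kcal/mol.

In the conductor-like model the barrier comes out 1.0 kcal/mol lower in acetonitrile than in toluene.

The charges are IAO charges.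

As drawn, the labelled atoms are C8 with the vinyl carbons C1 and C7 and the chain O4, C3 and N9, and at them N9-C7 forms, O4-C8 breaks, C3-O4 and C8-C1 rise to double bonds, N9-C3 drops to a double bond and C1-C7 drops to a single bond.

At the transition state the labelled atoms bear 0.15 e more charge, signs aside, than at the reactant end of the path.

Take the 2,962 steps computed alike whose labelled atoms bear over 0.10 e more charge, signs aside, at the transition state: in every 100 of them acetonitrile in the conductor-like model lowers the barrier in 71, leaves it about the same in 20 and raises it in 9; this step is among the 71 with the lower barrier; in SMD acetonitrile lowers this step's barrier.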